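Start with what is drawn. The nitrile oxide `[O-:2][N+:4]#[C:9]C(F)(F)F` has a trifluoromethyl group on C9, which is joined to N4, and N4 bears the oxide oxygen O2. The alkyne `COC(=O)[C:7]#[C:6]C(F)(F)F` has a methyl ester group on C7 and a second trifluoromethyl group on C6. In the product `COC(=O)[c:7]1[c:9](C(F)(F)F)[n:4][o:2][c:6]1C(F)(F)F` a new bond C9-C7 forms and a new bond O2-C6 forms, so a five-membered isoxazole ring closes. The ester ends up between the two ring carbons that bear trifluoromethyl groups.

The forecaster reasoned that both partners would be short of electrons, the dipole through its trifluoromethyl group and the alkyne through its ester and trifluoromethyl groups. It reasoned that the frontier orbital gap would therefore not be especially small, so that the barrier should lie somewhat above that of an addition to an electron-rich alkyne. The forecaster judged that this orientation would leave the transition state without much hindrance between the two partners. For the reaction energy, the forecaster argued that two pi bonds would be traded for two sigma bonds and that the ring formed would be an aromatic one, so it expected a strongly negative value.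

Now to the energies, and their convention comes before anything else: what follows is electronic energy at ωB97M-V/def2-TZVP on geometries from B3LYP-D3(BJ)/def2-SVP in the gas phase wherever nothing else is named, with each barrier counted from the separated molecules. For the climb to the five-atom ring at the saddle point the calculation finds a 10.2 kcal/mol barrier in electronic energy above the separated molecules at ωB97M-V/def2-TZVP//B3LYP-D3(BJ)/def2-SVP in the gas phase. On that climb, the blind forecast of 14.0 kcal/mol for the barrier in electronic energy above the separated molecules at ωB97M-V/def2-TZVP//B3LYP-D3(BJ)/def2-SVP in the gas phase came out 3.8 kcal/mol too high. The product side comes out as a reaction energy in electronic energy between the separate, relaxed molecules of the two sides at ωB97M-V/def2-TZVP//B3LYP-D3(BJ)/def2-SVP in the gas phase that comes to -92.5 kcal/mol. The blind forecast of -62.0 kcal/mol for the reaction energy in electronic energy between the separate, relaxed molecules of the two sides at ωB97M-V/def2-TZVP//B3LYP-D3(BJ)/def2-SVP in the gas phase came out 30.5 kcal/mol too high.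

One saddle point can carry several barrier values, depending on the kind of energy quoted. With the vibrations in their ground state counted in, going from electronic energy to electronic energy with zero-point energy at B3LYP-D3(BJ)/def2-SVP in the gas phase moves the barrier, counted from the separated molecules, by 0.5 kcal/mol, which counts as about the same. For the thermal step, going from electronic energy to enthalpy at B3LYP-D3(BJ)/def2-SVP in the gas phase moves the barrier, counted from the separated molecules, by 0.1 kcal/mol, which counts as about the same. The free energy of activation is the free energy of the transition state minus that of the starting molecules, with the entropy term at the chosen temperature and standard state included. Here going from electronic energy to free energy (harmonic, 1 atm) at B3LYP-D3(BJ)/def2-SVP in the gas phase raises the barrier, counted from the separated molecules, by 16.0 kcal/mol, and the outcome is a 26.2 kcal/mol barrier in free energy (harmonic, 1 atm) above the separated molecules at ωB97M-V/def2-TZVP//B3LYP-D3(BJ)/def2-SVP in the gas phase. Treating the soft vibrations differently yields a 25.8 kcal/mol barrier in free energy (low modes after Grimme, 1 atm) above the separated molecules at ωB97M-V/def2-TZVP//B3LYP-D3(BJ)/def2-SVP in the gas phase. Changing the standard state as well leaves a 23.9 kcal/mol barrier in free energy (low modes after Grimme, 1 M) above the separated molecules at ωB97M-V/def2-TZVP//B3LYP-D3(BJ)/def2-SVP in the gas phase.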